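Look at the whole molecule first: `COc1ccc2nccc([C@H](N)[CH2:1][C@H:4]3[O:3][CH2:5][C@H:8]([NH:2]Cc4ccc5c(n4)NC(=O)CO5)[CH2:7][CH2:6]3)c2n1`. Start at the methoxy group at its far end, and you stand on a fused pair of six-membered aromatic rings, each holding a ring nitrogen. Walk off that pair through a carbon bearing a primary amine, then through the methylene C1, and you arrive at C4. Here a saturated six-membered ring begins: C4 is bonded to O3, O3 to C5, C5 to C8, C8 to C7, C7 to C6, and C6 back to C4. No bond forms or breaks: this is a tetrahydropyran ring moving out of its chair. C4 and C8 stand opposite each other in that ring, with O3 and C5 along one side and C6 and C7 along the other. The neural network potential OrbMol v2 supplied the energies and structures. Now go on past the ring: C8 carries N2, and from N2 a methylene leads to a pyridine ring fused to a second six-membered ring, which holds an amide and a ring oxygen. Both long arms therefore hang from opposite corners of the moving ring. The drawing gives you the connections and leaves the folding open. Which way do C1 and N2 point at the start? The chair is the one in which C1 on C4 is equatorial and N2 on C8 is equatorial. What does the ring become? The ring sets out as a chair and finishes as a twist-boat. How far does the ring pucker along the way? The total pucker of the ring moves from 0.58 Å through 0.59 Å at the transition state to 0.75 Å. The potential stands in for ωB97M-V in def2-TZVPD. What does this motion cost you? Counting starts at the starting form, with gas-phase electronic energy. The path passes over a saddle point 9.6 kcal/mol above the start. One starting conformer underlies the barrier. Where does it end? Counted from the start, the final form is 8.0 kcal/mol higher. The twist-boat has a barrier of 1.6 kcal/mol for the way back. The inverted chair lies beyond this step and was not computed.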